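On seeing `Cc1cc(C2CC2)c[n:6][c:3]1[N:1]=[N+:9]=[N-:5]>>Cc1cc(C2CC2)c[n:6]2[c:3]1[n:1][n:9][n:5]2`, the forecaster thought of the open azide closing onto the ring nitrogen.

As drawn, from left to right, this step is an azide-tetrazole ring closure.

In the drawing, the azide chain of N1, N9 and N5 is attached to C3 of a six-membered ring, and C3 is bonded to the ring nitrogen N6. A methyl group stands on the ring carbon next to C3. The cyclopropyl group stands on the ring carbon opposite C3. The new bond is N6-N5, and no drawn bond breaks. The product carries a five-membered ring of four nitrogens and one carbon, fused to the six-membered ring.

The forecaster pictured the lone pair on N6 pushing toward N5 with the azide bending from its linear shape. It reasoned that the cost should lie in three things: bending the azide, reorganizing the pi system of the ring and bringing two nitrogen lone pairs into bonding range. The forecaster expected the methyl group to push the chain into the reactive geometry. It reasoned that the methyl and cyclopropyl groups should raise the electron density on N6 and trim the barrier. It judged that the barrier should come out a little under that of the parent systems. The forecaster expected the forming bond at the transition state to be much longer than the final single bond but clearly within interacting distance. It reasoned that bond formation would be only partly advanced while the reorganization of the azide would be well underway. The forecaster concluded that the transition state should be central.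

How high is the climb? For the energies, unless something else is named, barriers are counted from the reactant at its lowest located minimum and given in electronic energy, in the gas phase, at ωB97M-V/def2-TZVP//B3LYP-D3(BJ)/def2-SVP. The calculation gives a 20.0 kcal/mol barrier at ωB97M-V/def2-TZVP//B3LYP-D3(BJ)/def2-SVP in the gas phase, in electronic energy, above the reactant at its lowest located minimum. The blind forecast of 21.0 kcal/mol for the barrier in electronic energy above the reactant at its lowest located minimum at ωB97M-V/def2-TZVP//B3LYP-D3(BJ)/def2-SVP in the gas phase lies 1.0 kcal/mol over the calculated value and counts as a hit.

For the step as a whole, the computed balance is a reaction energy of -6.3 kcal/mol at ωB97M-V/def2-TZVP//B3LYP-D3(BJ)/def2-SVP in the gas phase, in electronic energy, between the reactant and the product, each at its lowest located minimum. The path runs in one stage.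

How close do the two nitrogens come at the saddle point? The optimised structure has N6-N5 at 1.99 Å at the transition state. The forecast of 2.05 Å for N6-N5 is 0.06 Å longer than the calculated value and counts as a hit. The closed ring has N6-N5 at 1.35 Å at the product end of the path.

Turning from lengths to the electrons, charges are IAO charges and bond orders are Wiberg bond orders in the IAO basis, at B3LYP-D3(BJ)/def2-SVP. The saddle point carries a bond order of 0.44 for N6-N5 at the transition state, beside a bond order of 1.16 for C3-N1 and a bond order of 2.09 for N9-N5.

The atoms of the new bond can be followed along the path. The calculation has N6 with a charge of -0.31 e at the reactant end of the path and N6 with a charge of -0.17 e at the transition state. For the azide end it has N5 with a charge of -0.14 e at the reactant end of the path and N5 with a charge of -0.08 e at the transition state.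

What remains is the place of the saddle point on the path. N6-N5 stands at 36% of its change in bond order. The blind forecast that the transition state would be central does not hold: the saddle point is early.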